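What does the step `COc1ccc([C:3]#[N+:4][CH-:8][C:7](C2CC2)=[O:5])cc1>>COc1ccc(-[c:3]2[n:4][cH:8][c:7](C3CC3)[o:5]2)cc1` do to its atoms, and how far does its barrier differ between two kinds of calculation?

As drawn, from left to right, this step is a ring closure of a C-acyl nitrile ylide to an oxazole.

One bond has to be made, C3-O5, and the atoms of every other bond stay joined, with changed orders. Start from the reactant, `COc1ccc([C:3]#[N+:4][CH-:8][C:7](C2CC2)=[O:5])cc1`, and read along its open chain of five atoms from C3 to O5. C3 carries the para-methoxyphenyl ring and is drawn triple-bonded to N4, which holds the formal positive charge. N4 is joined by a single bond to C8, a carbon with one hydrogen that holds the formal negative charge. C8 is joined to C7, the carbonyl carbon, which carries the cyclopropyl ring and is double-bonded to O5. C3 and O5 stand at the two ends of this chain, and the new bond links them.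

The product, `COc1ccc(-[c:3]2[n:4][cH:8][c:7](C3CC3)[o:5]2)cc1`, is new in its uncharged five-membered ring of C3, N4, C8, C7 and O5. In that ring C7-O5 drops to a single bond, C8-C7 rises to a double bond, and C3-N4 is drawn double where the reactant has it triple. O5 now bridges C3 and C7, and C3 bears the para-methoxyphenyl ring between O5 and N4.

Counted from the reactant at its lowest located minimum: electronic energies, gas phase, geometries from B3LYP-D3(BJ)/def2-SVP throughout.

The barrier of this step: 1.3 kcal/mol at B3LYP-D3(BJ)/def2-SVP; 1.5 kcal/mol at B3LYP-D3(BJ)/def2-TZVP; the move, +0.2 kcal/mol.

Computed alike, 53 steps of its class show a median move of +0.3 kcal/mol; between -0.2 kcal/mol and +0.7 kcal/mol fall eight of ten moves: this step lies inside that span.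

A small median move, +0.3 kcal/mol: the allowance is what to mind; the B3LYP-D3(BJ)/def2-TZVP barrier of a next step computed alike is estimated from its B3LYP-D3(BJ)/def2-SVP barrier by adding the class's median, and 0.5 kcal/mol is the allowance: of the steps counted, eight of ten or more bear that out.

With nothing added this step's barriers at B3LYP-D3(BJ)/def2-SVP and at B3LYP-D3(BJ)/def2-TZVP lie 0.2 kcal/mol apart; the sum with the median is 1.6 kcal/mol, 0.1 kcal/mol the distance left: within the allowance.

This step does not belong to the 53 steps counted.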